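In `CC(=O)O[C@H:2]1[CH:1]=[CH:7][CH:4]=[CH:6]1` the five-membered ring has one saturated carbon, C2, which carries both the hydrogen H2 and the oxygen of the ester group. The other four ring carbons, C1, C7, C4 and C6, make up the conjugated diene, and C6 is a direct ring neighbour of C2. In the step, H2-C2 breaks and H2-C6 forms. As drawn, C2-C1 rises to a double bond and C1-C7 drops to a single bond. Likewise C7-C4 rises to a double bond and C4-C6 drops to a single bond. The product `CC(=O)O[C:2]1=[CH:1][CH:7]=[CH:4][CH2:6]1` has the ester oxygen on a trigonal carbon of the new diene, and C6 is now the saturated ring carbon.

The forecaster reasoned that the ring already keeps the two termini close, so that the shift should need little distortion. It reasoned that the ester oxygen would draw electron density from the carbon that gives up the hydrogen, and that this should weaken the breaking bond. The barrier was therefore expected to lie somewhat below that of the bare ring. For the reaction energy, the forecaster argued that the oxygen lone pair could delocalize into the diene of the product. The product was expected to be the more stable isomer.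

A convention comes with the energies: energies are given in electronic energy at ωB97M-V/def2-TZVP//B3LYP-D3(BJ)/def2-SVP in the gas phase, unless something else is named, and a barrier is counted from the minimum at the reactant end of the path. For the saddle point of the hydrogen shift the calculation gives a barrier in electronic energy above the minimum at the reactant end of the path at ωB97M-V/def2-TZVP//B3LYP-D3(BJ)/def2-SVP in the gas phase that comes to 26.9 kcal/mol. The blind forecast of 24.0 kcal/mol for the barrier in electronic energy above the minimum at the reactant end of the path at ωB97M-V/def2-TZVP//B3LYP-D3(BJ)/def2-SVP in the gas phase was 2.9 kcal/mol too low. On the balance between the two isomers, the blind forecast of -5.0 kcal/mol for the reaction energy in electronic energy between the minima at the two ends of the path at ωB97M-V/def2-TZVP//B3LYP-D3(BJ)/def2-SVP in the gas phase was 2.2 kcal/mol too low.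

The same saddle point can be quoted in other kinds of energy. With the vibrational ground state included, there is a barrier in electronic energy with zero-point energy above the minimum at the reactant end of the path at ωB97M-V/def2-TZVP//B3LYP-D3(BJ)/def2-SVP in the gas phase that comes to 24.4 kcal/mol. The enthalpy of activation is the difference in enthalpy between the saddle point and the reactant minimum, thermal contributions included. Here it appears as a barrier in enthalpy above the minimum at the reactant end of the path at ωB97M-V/def2-TZVP//B3LYP-D3(BJ)/def2-SVP in the gas phase that comes to 24.2 kcal/mol. The next kind is a barrier in free energy (harmonic, 1 atm) above the minimum at the reactant end of the path at ωB97M-V/def2-TZVP//B3LYP-D3(BJ)/def2-SVP in the gas phase that comes to 24.7 kcal/mol. Another treatment of the low modes yields a barrier in free energy (low modes after Grimme, 1 atm) above the minimum at the reactant end of the path at ωB97M-V/def2-TZVP//B3LYP-D3(BJ)/def2-SVP in the gas phase that comes to 24.6 kcal/mol. In the other standard state the computed value is a barrier in free energy (harmonic, 1 M) above the minimum at the reactant end of the path at ωB97M-V/def2-TZVP//B3LYP-D3(BJ)/def2-SVP in the gas phase that comes to 24.7 kcal/mol.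

Next the level of theory is varied: with the saddle point and the minima on both sides kept as optimised at B3LYP-D3(BJ)/def2-SVP, the barrier in electronic energy above the minimum at the reactant end of the path in the gas phase comes to 25.3 kcal/mol at B3LYP-D3(BJ)/def2-SVP, 22.0 kcal/mol at PBE0-D3(BJ)/def2-SVP, 24.7 kcal/mol at ωB97X-D/def2-SVP, 26.6 kcal/mol at ωB97X-D/def2-TZVP and 26.9 kcal/mol at ωB97M-V/def2-TZVP. Against the geometry's own level, in electronic energy in the gas phase, the change from B3LYP-D3(BJ)/def2-SVP to PBE0-D3(BJ)/def2-SVP//B3LYP-D3(BJ)/def2-SVP lowers the barrier, counted from the minimum at the reactant end of the path, by 3.2 kcal/mol. In electronic energy in the gas phase, the change from B3LYP-D3(BJ)/def2-SVP to ωB97X-D/def2-SVP//B3LYP-D3(BJ)/def2-SVP moves the barrier, counted from the minimum at the reactant end of the path, by 0.6 kcal/mol, which counts as about the same. In electronic energy in the gas phase, the change from B3LYP-D3(BJ)/def2-SVP to ωB97X-D/def2-TZVP//B3LYP-D3(BJ)/def2-SVP raises the barrier, counted from the minimum at the reactant end of the path, by 1.3 kcal/mol. The media remain. Going from the gas phase to the SMD (solvation model based on density) continuum model of toluene at B3LYP-D3(BJ)/def2-SVP, in electronic energy, moves the barrier, counted from the minimum at the reactant end of the path, by 0.3 kcal/mol, which counts as about the same. Going from the gas phase to the SMD (solvation model based on density) continuum model of acetonitrile at B3LYP-D3(BJ)/def2-SVP, in electronic energy, moves the barrier, counted from the minimum at the reactant end of the path, by 0.6 kcal/mol, which counts as about the same.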